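At the top of the climb, how close do the two ends of this chain stand? The step as drawn is `CC(C)O/[CH:1]=[CH:11]/[CH:8]=[CH:5]\[CH:7]=[CH:9]/[CH:4]=[CH2:3]>>CC(C)O[C@H:1]1[CH2:3]\[CH:4]=[CH:9]/[CH:7]=[CH:5]\[CH:8]=[CH:11]/1`. As drawn, from left to right, this step is an 8 pi electrocyclic ring closure of an octatetraene. The overall barrier would be counted from the lowest conformer of the tetraene; the reactant end of the computed path is a coiled form of the chain that lies above that conformer, so a height counted from that end is smaller and is not the overall barrier of the reaction.

Read the drawing atom by atom. The chain runs C3, C4, C9, C7, C5, C8, C11, C1. C3 is a methylene end, and C1 carries the isopropoxy group through its oxygen. The product holds a ring of eight carbons. C3-C1 forms and joins the two ends. Of the drawn double bonds, each of C3-C4, C9-C7, C5-C8 and C11-C1 drops to a single bond; each of C4-C9, C7-C5 and C8-C11 rises to a double bond. Two things stay open. How much of this reorganisation has happened at the transition state? And does charge shift between the two ends on the way there?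

Distance comes first. The optimised structure has C3-C1 at 2.26 Å at the transition state, set against C3-C1 at 1.54 Å at the product end of the path. Is this structure a saddle point at all? It has a single imaginary frequency of 328i cm-1.

For the bonding, the bond orders are of Wiberg's kind, in the IAO basis and the charges are IAO charges, at B3LYP-D3(BJ)/def2-SVP. The closing bond appears as C3-C1 with a bond order of 0.33 at the transition state, and C3-C1 has covered 30% of the way to its product bond order. Along the chain, the two outer double bonds appear as C3-C4 with a bond order of 1.48 and C11-C1 with a bond order of 1.37. The single bonds next to them appear as C4-C9 with a bond order of 1.39 and C8-C11 with a bond order of 1.43. Where between the two ends of the path does this structure lie? The transition state is early.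

Now the charge question. The methylene end has C3 with a charge of -0.28 e at the reactant end of the path and C3 with a charge of -0.28 e at the transition state. The end bearing the oxygen has C1 with a charge of 0.10 e at the reactant end of the path and C1 with a charge of 0.11 e at the transition state.

What remains is the energy, and for that, here the level is B3LYP-D3(BJ)/def2-TZVP//B3LYP-D3(BJ)/def2-SVP in the gas phase, energies are told in enthalpy and a barrier is measured from the minimum at the reactant end of the path, save where something else is named. The climb to the saddle point comes to a 3.0 kcal/mol barrier at B3LYP-D3(BJ)/def2-TZVP//B3LYP-D3(BJ)/def2-SVP in the gas phase, in enthalpy, above the minimum at the reactant end of the path. The step closes with a -11.1 kcal/mol reaction energy at B3LYP-D3(BJ)/def2-TZVP//B3LYP-D3(BJ)/def2-SVP in the gas phase, in enthalpy, between the minima at the two ends of the path.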